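`C[N+:4](=[CH2:9])[C-:7](c1cccnc1)[CH:6]=[C:8](C)[CH3:2]`

Which bonds have to be made and broken among H2, C2 and C9 in `C[N+:4](=[CH2:9])[C-:7](c1cccnc1)[CH:6]=[C:8](C)[CH3:2]>>C[N:4]([CH3:9])/[C:7](c1cccnc1)=[CH:6]\[C:8](C)=[CH2:2]`?

As drawn, from left to right, this step is a [1,6] shift of hydrogen from a methyl group, cis to the dipole on the far carbon of the vinyl group, to the methylene end of a vinyl azomethine ylide, giving an N-methyl-1-aminodiene.

H2-C9 is the new bond, and H2-C2 is lost. The hydrogen H2 starts on C2 and ends on C9, and C2 and C9 are separated by the chain of C8, C6, C7 and N4.

What is the molecule on the left? It is the vinyl azomethine ylide, with a formal plus charge on N4 and a formal minus charge on the neighbouring C7. A double bond joins N4 to the methylene carbon C9. C7 carries a pyridine ring and is singly bonded to C6. C6 is doubly bonded to C8, and C8 carries C2 and a second methyl group.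

What is the molecule on the right? It is the aminodiene, a neutral molecule with no formal charges. C9 is now a methyl group on N4, and C2 is now the methylene end of the diene. N4 and C8 are drawn cis across C6-C7.

What happens to the bonds between the two carbons that exchange H2? N4-C9 drops to a single bond. C6-C7 rises to a double bond. C8-C6 drops to a single bond. C2-C8 rises to a double bond.

Both reaction energies are differences between the reactant and the product, each at its lowest located minimum, product side less reactant side; throughout this class one molecule becomes another; energies, geometries and harmonic frequencies alike come from B3LYP-D3(BJ)/def2-SVP, gas phase; free energies are for ideal gases at 298.15 K, each species at 1 atm; the entropy term of a correction is minus that temperature times the change of entropy, so a loss of entropy gives it a plus sign. The correction of this step is +0.3 kcal/mol: its reaction energy is -18.0 kcal/mol in electronic energy and -17.7 kcal/mol in free energy. This correction is made of +0.5 kcal/mol in zero-point energy and thermal enthalpy and -0.2 kcal/mol in the entropy term. Taking every class together, over 17,607 computed steps in which one molecule becomes another, none larger than 26 non-hydrogen atoms, the middle one of the corrections is +0.1 kcal/mol; four in five stay between -1.6 kcal/mol and +3.1 kcal/mol; without a class to go by, the rule by the count of molecules gives the estimate: the electronic reaction energy itself, with a margin of 3.0 kcal/mol. In this class by itself 127 steps are counted: a median correction of +1.4 kcal/mol, with four in five from +0.3 kcal/mol to +2.5 kcal/mol; this step lies at the lower end of that range. With the class known, add 1.4 kcal/mol to a further step's electronic reaction energy to get the one in free energy, with a margin of 1.1 kcal/mol (that range's widest reach from the median: at least four in five of the counted corrections are inside that margin); it is the correction's spread that the margin measures: how accurate the reaction energy is at this level is another matter; this class's margin exceeds half of its median correction (1.1 kcal/mol against 1.4 kcal/mol): four in five counted steps are corrected the same way, by anything from +0.3 kcal/mol to +2.5 kcal/mol, so the class's rule gives the sign rather than the amount. Here the rule by the count of molecules leaves -18.0 kcal/mol as it stands, and the calculation gives -17.7 kcal/mol: a gap of 0.3 kcal/mol, inside that rule's margin of 3.0 kcal/mol. By the class's rule the estimate is -18.0 kcal/mol plus 1.4 kcal/mol, or -16.6 kcal/mol: a gap of 1.1 kcal/mol to the computed -17.7 kcal/mol, inside that rule's margin of 1.1 kcal/mol; the nearer estimate is the one by the count of molecules.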